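The bonds to break in `Fc1cccc([C:1]2=[CH:2][C@@H:4]3O[C@H:3]2[CH:9]=[CH:5]3)c1>>Fc1cccc(-[c:1]2[cH:2][cH:4]o[cH:3]2)c1.[CH:5]#[CH:9]` are C4-C5 and C3-C9, and the bonds to make are extra bonds between atoms already joined. The step drawn here, read from left to right, is a retro-Diels-Alder loss of an alkyne from a 7-oxanorbornadiene to a furan. The reactant is a bicycle. Its six-membered carbon ring runs C1, C2, C4, C5, C9, C3, and a single oxygen bridges C3 and C4. The ring holds two drawn double bonds, C2-C1 and C9-C5. C1 carries the aryl group, a phenyl ring with fluorine meta to the link, and C2 carries one hydrogen. C3 and C4 are the bridgeheads, each bonded to the oxygen and one hydrogen. C5 and C9 carry one hydrogen each. Once C4-C5 and C3-C9 are gone, C5 and C9 make up acetylene, with C9-C5 now drawn triple. The other product is a five-membered ring of C1, C2, C4, C3 and the oxygen. In it C4-C2 rises to a double bond, C1-C3 rises to a double bond, and C2-C1 drops to a single bond. The two barriers told here count from the reactant at its lowest located minimum; in this class one molecule passes through the saddle point; all at B3LYP-D3(BJ)/def2-SVP in the gas phase, the geometries and harmonic frequencies too. Vibrations keep half a quantum each even at absolute zero: the zero-point energy; its change on the way to the saddle point goes into the barrier. In electronic energy the barrier is 36.9 kcal/mol, with zero-point energy 33.7 kcal/mol: this step's correction comes to -3.2 kcal/mol. 222 of this class's steps give a median correction of -2.9 kcal/mol; their middle four fifths span -3.4 kcal/mol to -2.3 kcal/mol; the step told here lies inside that range. The rule to carry over: electronic barrier less 2.9 kcal/mol gives the barrier with zero-point energy, within 0.6 kcal/mol for at least four in five counted steps. Checked on this step itself: 34.0 kcal/mol from the rule, 33.7 kcal/mol from the calculation, a distance of 0.3 kcal/mol, inside the margin.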